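The drawing puts a carbonyl oxide on a six-membered carbon ring: `N#CCC1(CC#N)CC[C:4](=[O+:7][O-:8])[CH2:1]C1>>N#CCC1(CC#N)CC[C:4]([O:7][OH:8])=[CH:1]C1`. The step drawn here, read from left to right, is a 1,4-shift of a hydrogen from the syn alkyl group of a carbonyl oxide to its end oxygen.

C4 is the ring carbon that carries this group. It is double-bonded to O7, and O7 is singly bonded to the end oxygen, O8. As drawn, O7 has a formal positive charge and O8 a formal negative one. Next to C4 stands C1, a ring methylene that carries H1 and one further hydrogen. The ring carbon opposite C4 bears two cyanomethyl groups, and a ring methylene links it to C1. H1 passes from C1 to O8: H1-C1 breaks and H1-O8 forms. C1-C4 rises to a double bond, and C4-O7 drops to a single bond. In the product, C4 bears a hydroperoxide group through O7, with the former H1 on O8, and C1 keeps one hydrogen. Neither oxygen in the product has a formal charge.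

Barriers are told in electronic energy, at B3LYP-D3(BJ)/def2-SVP; every barrier is taken from the reactant at its lowest located minimum; the structures are the gas-phase ones throughout, and a solvent model is laid on them in single-point calculations. This step has a barrier of 14.7 kcal/mol in the gas phase and one of 16.3 kcal/mol in a conductor-like polarizable continuum model of toluene: the change of medium shifts the barrier by +1.6 kcal/mol. With 63 steps of this class counted, the median shift of the barrier is +1.0 kcal/mol; eight of ten lie between +0.5 kcal/mol and +1.6 kcal/mol; this step is not one of the counted; it lies at the upper edge of that span. For a further step that belongs to this class, the class's rule gives that step's barrier in the conductor-like model of toluene as the one in the gas phase plus 1.0 kcal/mol, in most cases within 0.6 kcal/mol (so far does the span reach from its median); the margin is on the shift alone, not on how true the continuum model is; at 0.6 kcal/mol the margin is over half of the median's 1.0 kcal/mol: the rule says which way the barrier shifts rather than how far. Taking this step as the case, 14.7 kcal/mol plus 1.0 kcal/mol is 15.7 kcal/mol, while the conductor-like model of toluene gives 16.3 kcal/mol; the gap, 0.6 kcal/mol, lies inside the margin; without the 1.0 kcal/mol of the rule the gap is 1.6 kcal/mol.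

How often such an estimate holds was counted on some computed cases of the class; for further cases it may hold less often.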